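Exam question: what does the step `FC(F)[C:7]#[N+:4][S-:9].CS[CH:1]=[CH2:8]>>CS[C@@H:1]1[C:7](C(F)F)=[N:4][S:9][CH2:8]1` do to its reacting atoms, and how high is its barrier?

Take the groups on the reacting atoms. In the nitrile sulfide, C7 bears a difluoromethyl group and is triple-bonded to N4. N4 bears a formal plus charge and is joined by a single bond to S9, a terminal sulfur with a formal minus charge. The difluoromethyl carbon carries two fluorines and one hydrogen. In methyl vinyl sulfide, C1 bears a methylthio group and one hydrogen and is double-bonded to C8, a methylene end with two hydrogens and no other group. The unit of three atoms has two open ends, C7 and S9, and the alkene has two ends, C1 and C8. Two pairings of these ends exist; the drawn product has C7 joined to C1 and S9 joined to C8. The product as drawn has a five-membered ring: C1, C7, N4, S9 and C8 in that order, closing back to C1. C7-C1 forms and S9-C8 forms, which makes two new bonds, and no bond breaks. C7-N4 drops to a double bond and C1-C8 drops to a single bond, while the nitrogen-sulfur link is single on both sides as drawn. N4 and S9 bear no formal charge in the product. The methylthio group and the difluoromethyl group stay outside the ring, on the neighbouring ring carbons C1 and C7. C1 now has four different substituents, namely hydrogen, the methylthio group, C7 and C8, and the product is drawn as one enantiomer. The height of the barrier of this step is the next question.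

Each number in a solvent rests on single points at the gas-phase geometries, in electronic energy at B3LYP-D3(BJ)/def2-SVP, and is set against the gas phase; the barrier is counted from the complex of the two partners; up to 0.5 kcal/mol counts as about the same. For this step the calculation finds a barrier of 12.0 kcal/mol in the gas phase. In the conductor-like model acetonitrile leaves the barrier unchanged to the tenth of a kcal/mol and toluene leaves it unchanged to the tenth of a kcal/mol: both count as about the same as in the gas phase. In SMD acetonitrile raises the barrier by 0.1 kcal/mol and toluene raises it by 0.2 kcal/mol: both count as about the same as in the gas phase. The conductor-like model and SMD lie within 0.5 kcal/mol of each other in the barrier, for each solvent. By charge is meant the IAO charge. The labelled atoms are C1 and C8 of the alkene and C7, N4 and S9 of the nitrile sulfide; at them C7-C1 and S9-C8 form, C7-N4 drops to a double bond and C1-C8 drops to a single bond. Signs aside, the labelled atoms bear about as much charge at the transition state as at the reactant end of the path. Of every 100 steps computed alike whose labelled atoms bear about as much charge, signs aside, at the transition state, acetonitrile in the conductor-like model lowers the barrier in 47, leaves it about the same in 35 and raises it in 18: this step is one of the 35 with about the same barrier; in SMD acetonitrile leaves this step's barrier about the same.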